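`CC(=O)/[CH:7]=[N+:9](\C)[CH2-:6].CC(=O)N[CH:4]=[CH2:1]`

One group separates the two reactions: C4 of the alkene carries an acetamido group in `C=CNC(C)=O` and a methyl group in `C=CC`. Everything else is identical, including the other reactant, `CC(=O)/[CH:7]=[N+:9](\C)[CH2-:6]`. The acetamido reaction as drawn is `CC(=O)/[CH:7]=[N+:9](\C)[CH2-:6].CC(=O)N[CH:4]=[CH2:1]>>CC(=O)N[C@H:4]1[C@@H:7](C(C)=O)[N:9](C)[CH2:6][CH2:1]1`. Reading the labels, C7-C4 forms and C6-C1 forms, and the methyl reaction is drawn with the same two new bonds. The varied group sits directly on an atom that takes a new bond, and C1, the methylene end of the alkene, is next to it.

A sceptic wants three things settled before saying anything about this group. Does the barrier change at all, and in which direction? Does either new bond differ at the transition state? Does the step end at a different energy?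

Energies need a convention. Unless the sentence names something else, read every energy as electronic energy at ωB97M-V/def2-TZVP on geometries from B3LYP-D3(BJ)/def2-SVP in the gas phase and every barrier as measured from the separated molecules. In the calculation, going from the methyl member to the acetamido member lowers the barrier in electronic energy above the separated molecules at ωB97M-V/def2-TZVP//B3LYP-D3(BJ)/def2-SVP in the gas phase by 2.6 kcal/mol, from 5.5 kcal/mol to 2.9 kcal/mol. The next thing to know is what the two transition states look like. The acetamido member has an endo transition state, with acetamido as reference group, and in it the carbonyl of the acetyl group on C7 is s-cis to the C7-N9 double bond; the methyl member's is endo, with methyl as reference group, and that carbonyl is s-cis there too. Shape words give no distances. The bonds have to be taken one at a time.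

The group stands on C4. The bond to ask about next is C7-C4. How long is it in each structure? C7-C4 at the transition state of the acetamido member, 2.77 Å, is longer than that bond at the transition state of the methyl member, 2.53 Å. A length is one measure of a forming bond. The bond orders are of Wiberg's kind, in the IAO basis, at B3LYP-D3(BJ)/def2-SVP. In bond-order terms, the share of its change in bond order that C7-C4 has made at the transition state of the methyl member, 24%, is larger than that at the transition state of the acetamido member, 18%.

C6-C1 lies at the other end of the alkene, one atom away from the group. Does it differ too? In the optimised structures, C6-C1 at the transition state of the acetamido member, 2.14 Å, is shorter than that bond at the transition state of the methyl member, 2.20 Å. For the bond order of the same bond, the share of its change in bond order that C6-C1 has made at the transition state of the methyl member, 38%, and that at the transition state of the acetamido member, 42%, are about the same.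

Within the acetamido structure, which of the two new bonds has come further? C6-C1 is further along than C7-C4 at the transition state of the acetamido member. Where on the path do these structures stand? The transition state is early in both members.

What remains is where the step ends, with the new ring closed. In the calculation, the reaction energy in electronic energy between the separate, relaxed molecules of the two sides at ωB97M-V/def2-TZVP//B3LYP-D3(BJ)/def2-SVP in the gas phase for the methyl member, -60.0 kcal/mol, and that for the acetamido member, -60.2 kcal/mol, are about the same.

Does the C7-C4 distance at the transition state go along with the barrier in this pair?

In this pair the lower barrier in electronic energy above the separated molecules at ωB97M-V/def2-TZVP//B3LYP-D3(BJ)/def2-SVP in the gas phase goes with the longer C7-C4 distance at the transition state.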